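The ring in question comes straight from the labels: `O[CH:2]=[O:3].C[C:1](C)=[C:4](C)C>>C[C:1]1(C)[CH:2](O)[O:3][C:4]1(C)C`. At the saddle point the reacting atoms C1, C2, O3 and C4 form a ring of four atoms. What has to be known next is which bonds change there. In `[O:3]=[CH:2]O` the carbon C2 carries a double bond to O3, and in `C[C:1](C)=[C:4](C)C` C1 and C4 are joined by a double bond, each bearing two methyl groups. Two bonds form: C1-C2 and C4-O3. C4-C1 drops to a single bond. C2-O3 drops to a single bond too. In `C[C:4]1(C)[O:3][CH:2](O)[C:1]1(C)C` the hydroxy group stays on C2.

The saddle point and the minima on both sides were optimised at B3LYP-D3(BJ)/def2-SVP, and every other level here is a single point on those geometries. A sceptic has three questions. How high does the saddle point stand above the separated molecules? What number does each other level give for that same saddle point? And by how much, and in which direction, does each of those numbers differ from the one at the level of the geometries?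

Unless something else is named, an energy here is an electronic energy at B3LYP-D3(BJ)/def2-SVP in the gas phase, and a barrier is counted from the separated molecules. The height asked about is, in the calculation, a barrier in electronic energy above the separated molecules at B3LYP-D3(BJ)/def2-SVP in the gas phase that comes to 47.0 kcal/mol.

The second question comes next. First comes a barrier in electronic energy above the separated molecules at B3LYP/def2-SVP//B3LYP-D3(BJ)/def2-SVP in the gas phase that comes to 54.0 kcal/mol. Then comes a barrier in electronic energy above the separated molecules at M06-2X/def2-TZVP//B3LYP-D3(BJ)/def2-SVP in the gas phase that comes to 49.2 kcal/mol. Last comes a barrier in electronic energy above the separated molecules at ωB97M-V/def2-TZVP//B3LYP-D3(BJ)/def2-SVP in the gas phase that comes to 47.4 kcal/mol.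

What remains to be known is the distance of each from the starting number, taken in the same order. Set against B3LYP-D3(BJ)/def2-SVP, B3LYP/def2-SVP//B3LYP-D3(BJ)/def2-SVP raises the barrier, counted from the separated molecules, by 7.0 kcal/mol, both in electronic energy in the gas phase. Next, set against B3LYP-D3(BJ)/def2-SVP, M06-2X/def2-TZVP//B3LYP-D3(BJ)/def2-SVP raises the barrier, counted from the separated molecules, by 2.3 kcal/mol, both in electronic energy in the gas phase. Finally, set against B3LYP-D3(BJ)/def2-SVP, ωB97M-V/def2-TZVP//B3LYP-D3(BJ)/def2-SVP moves the barrier, counted from the separated molecules, by 0.5 kcal/mol, which counts as about the same, both in electronic energy in the gas phase.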